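`C[Si](C)(C)[N:7]=[N+:2]=[N-:6].C/[CH:8]=[CH:9]/C#N`

Do N7-C9 and N6-C8 have to be made in `C[Si](C)(C)[N:7]=[N+:2]=[N-:6].C/[CH:8]=[CH:9]/C#N>>C[Si](C)(C)[N:7]1[N:2]=[N:6][C@H:8](C)[C@H:9]1C#N`, and does any bond have to be broken?

The step drawn here, read from left to right, is a 1,3-dipolar cycloaddition of an azide to an alkene.

Which molecules meet? One is trimethylsilyl azide, `C[Si](C)(C)[N:7]=[N+:2]=[N-:6]`: a silicon atom with three methyl groups, bound to N7 of the chain N7, N2, N6. N2 carries the formal positive charge and N6 the formal negative one. The other is the alkene `C/[CH:8]=[CH:9]/C#N`, with a double bond between C8 and C9. A methyl group stands on C8 and a cyano group on C9, trans to each other across that double bond as drawn.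

What stands on the product side? One molecule, `C[C@H]1N=NN([Si](C)(C)C)[C@@H]1C#N`: a ring of five atoms, three nitrogens and two carbons, with no formal charge.

Which bonds are new, and which are gone? N7-C9 and N6-C8 are the new bonds, and they close the ring. The drawing loses no link between two atoms: N7-N2 drops to a single bond, and C9-C8 drops to a single bond.

What sits at the reacting atoms on the product side? N7 is bonded to silicon, N2 and C9, and C8 and C9 are both drawn as stereocentres.

The geometries come from B3LYP-D3(BJ)/def2-SVP and stay the same at both levels; all energies are electronic energies in the gas phase; each reaction energy is taken between the separate, relaxed molecules of the two sides. From B3LYP/def2-SVP to B3LYP-D3(BJ)/def2-SVP this step's reaction energy goes from -8.4 kcal/mol to -17.1 kcal/mol: the reaction energy shifts by -8.7 kcal/mol. Over 636 counted steps of this class, shifts run from -9.2 kcal/mol to -6.0 kcal/mol in eight cases of ten, with a median of -7.5 kcal/mol; this step is among those counted and lies inside that span. As to a further step of the class, take 7.5 kcal/mol off the value at B3LYP/def2-SVP, and the result estimates its reaction energy at B3LYP-D3(BJ)/def2-SVP, with a margin of 1.7 kcal/mol, that span's farthest reach from its median; that margin is on the change of level alone. Worked on this step, -8.4 kcal/mol less 7.5 kcal/mol makes -15.9 kcal/mol; at B3LYP-D3(BJ)/def2-SVP the calculation gives -17.1 kcal/mol, a gap of 1.2 kcal/mol, inside the margin.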